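`C[C:1](C#N)=[N+:3]=[N-:7].c1coc([C:2]#[N:8])n1`

Notes to self on one diazo compound and four nitriles. When the group on C2 changes, what moves along with the height of the barrier?

Start with the drawing, here for the oxazol-2-yl member: `C[C:1](C#N)=[N+:3]=[N-:7].c1coc([C:2]#[N:8])n1>>C[C@:1]1(C#N)[N:3]=[N:7][N:8]=[C:2]1c1ncco1`. The diazo partner `C[C:1](C#N)=[N+:3]=[N-:7]` is the same in all four reactions. Its C1 carries a methyl group and a cyano group and is bound to the N3 and N7 chain. The nitrile partner is the part that varies: its nitrile carbon is C2 and its nitrile nitrogen is N8.

Two bonds form in the same step, C1-C2 and N7-N8, and no bond breaks as drawn. The reacting atoms C1, N3, N7, N8 and C2 form a ring of five atoms at the transition state. Now read the drawn product `C[C@:1]1(C#N)[N:3]=[N:7][N:8]=[C:2]1c1ncco1`. C1-N3 drops to a single bond. C2-N8, triple in the nitrile, is double here. C1 still has its methyl and cyano groups, and C2 has the varied group. All of this is shared by the four members, so ring size and the atoms taking up the new bonds give no way of sorting them.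

What does differ? Only the group on C2, and it sits right at the reacting centre: directly on one carbon of the new C1-C2 bond, and two bonds from N8. The four nitriles as drawn are `N#Cc1ncco1`, `N#CC1OCCO1`, `N#CC(F)(F)F` and `COCC#N`. Every group attaches through carbon, so the sorting has to come from what that carbon carries.

In the oxazol-2-yl member the attached carbon is a ring carbon between a ring nitrogen and a ring oxygen. In the 1,3-dioxolan-2-yl member it is a ring carbon between two ring oxygens, and it also bears a hydrogen. Those two members share a ring on C2. In the trifluoromethyl member the attached carbon bears three fluorines. In the methoxymethyl member it is a methylene carbon bearing one oxygen, and that oxygen carries a methyl group. Those two members share an open group on C2.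

So, how high are the four barriers? The convention comes along with the first number: unless the sentence names something else, read every energy as electronic energy at ωB97M-V/def2-TZVP on geometries from B3LYP-D3(BJ)/def2-SVP in the gas phase and every barrier as measured from the separated molecules. For the oxazol-2-yl nitrile the calculation arrives at a barrier for the oxazol-2-yl member of 17.0 kcal/mol in electronic energy above the separated molecules at ωB97M-V/def2-TZVP//B3LYP-D3(BJ)/def2-SVP in the gas phase. Two of the others stand side by side: the barrier in electronic energy above the separated molecules at ωB97M-V/def2-TZVP//B3LYP-D3(BJ)/def2-SVP in the gas phase for the 1,3-dioxolan-2-yl member, 18.0 kcal/mol, is higher than that for the trifluoromethyl member, 16.5 kcal/mol. Over all four, the highest barrier in electronic energy above the separated molecules at ωB97M-V/def2-TZVP//B3LYP-D3(BJ)/def2-SVP in the gas phase in the series is 22.0 kcal/mol, for the methoxymethyl member. The spread is a range of 5.5 kcal/mol between the lowest and the highest value of the barrier in electronic energy above the separated molecules at ωB97M-V/def2-TZVP//B3LYP-D3(BJ)/def2-SVP in the gas phase in the series.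

With those heights written down, the job is to go through other quantities one at a time and look at each beside the barriers. Start with the whole reaction, from the two separate molecules to the ring. Does the reaction energy go along with the barrier? In rising order of the reaction energy in electronic energy between the separate, relaxed molecules of the two sides at ωB97M-V/def2-TZVP//B3LYP-D3(BJ)/def2-SVP in the gas phase: the oxazol-2-yl member, -15.4 kcal/mol; the trifluoromethyl member, -14.0 kcal/mol, and the 1,3-dioxolan-2-yl member, -13.3 kcal/mol, about the same; the methoxymethyl member, -11.3 kcal/mol.

Next comes the transition state itself, and a note on definitions belongs here: the bond orders are of Wiberg's kind, in the IAO basis and the charges are IAO charges, at B3LYP-D3(BJ)/def2-SVP. Where on the path does the saddle point sit? The transition state is early in all four members.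

Which atoms are worth a look for charge? N8 is one: it is the nitrile atom that takes up the bond to N7, and it is bound to C2. The optimised structures have N8 with a charge of -0.26 e at the transition state of the oxazol-2-yl member and N8 with a charge of -0.27 e at the transition state of the 1,3-dioxolan-2-yl member. The two members with open groups have N8 with a charge of -0.24 e at the transition state of the trifluoromethyl member and N8 with a charge of -0.28 e at the transition state of the methoxymethyl member.

C2 is the other atom, the one holding the varied group. The ring-bearing members come with C2 with a charge of 0.06 e at the transition state of the oxazol-2-yl member and C2 with a charge of 0.04 e at the transition state of the 1,3-dioxolan-2-yl member. For the open groups the calculation has C2 with a charge of 0.02 e at the transition state of the trifluoromethyl member and C2 with a charge of 0.07 e at the transition state of the methoxymethyl member.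

That leaves the geometry of the two new bonds, the most direct thing to read at a saddle point. How long are they in each member? The ring-bearing pair starts with C1-C2 at 2.02 Å and N7-N8 at 2.21 Å at the transition state of the oxazol-2-yl member. Beside it stands C1-C2 at 2.01 Å and N7-N8 at 2.19 Å at the transition state of the 1,3-dioxolan-2-yl member. The trifluoromethyl nitrile comes with C1-C2 at 2.02 Å and N7-N8 at 2.24 Å at the transition state of the trifluoromethyl member. The methoxymethyl nitrile comes with C1-C2 at 2.00 Å and N7-N8 at 2.17 Å at the transition state of the methoxymethyl member.

Does the N7-N8 distance at the transition state go along with the barrier?

Among the four members, in every pair that differs in both, the lower barrier in electronic energy above the separated molecules at ωB97M-V/def2-TZVP//B3LYP-D3(BJ)/def2-SVP in the gas phase goes with the longer N7-N8 distance at the transition state; in one further pair the barrier differs though that distance does not.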